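Start with the groups around the reacting atoms in `COC(OC)[C@@:2]1(C)[CH:4]=[CH:1][CH2:3][S:7]1(=O)=O>>COC(OC)/[C:2](C)=[CH:4]/[CH:1]=[CH2:3].O=[S:7]=O`. C2 carries a methyl group and a dimethoxymethyl group, whose carbon bears two methoxy groups and one hydrogen; C2 is also bonded to S7 and to C4. C3, on the other side of the sulfur, carries two hydrogens and no other group. C4 and C1 carry one hydrogen each, and S7 bears two oxygens, each drawn with a double bond.

As drawn, from left to right, this step is a cheletropic loss of sulfur dioxide from a 3-sulfolene to a diene.

The reactant is a five-membered ring of four carbons and one sulfur, with one carbon-carbon double bond. The product side has two separate molecules: an open-chain diene and sulfur dioxide. C2-S7 breaks and C3-S7 breaks, and S7 departs with its two oxygens. C2-C4 rises to a double bond, and C1-C3 rises to a double bond. C4-C1 drops to a single bond. The diene chain runs C2, C4, C1, C3, with the methyl and dimethoxymethyl groups together on its C2 end and a methylene end at C3. C2 is drawn as a stereocentre in the ring; in the diene it is a doubly bonded carbon, and C2-C4 is drawn with a defined double-bond geometry.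

Reaction energies are differences between the separate, relaxed molecules of the two sides; the energies are electronic, in the gas phase; one set of geometries, optimised at B3LYP-D3(BJ)/def2-SVP, serves both levels. This step's reaction energy reads 16.9 kcal/mol at M06-2X/def2-TZVP and 17.5 kcal/mol at ωB97M-V/def2-TZVP, a shift of +0.6 kcal/mol. For this class (493 counted steps), the median shift is +0.8 kcal/mol and eight of ten fall between +0.4 kcal/mol and +1.5 kcal/mol; this step, one of those counted, lies inside that span. For a further step of this class, its reaction energy at M06-2X/def2-TZVP plus 0.8 kcal/mol stands for the one at ωB97M-V/def2-TZVP, usually to within 0.7 kcal/mol, that span's farthest reach from its median; it is the shift's spread that the margin measures: how near either level comes to the true value is another matter. For this step the rule yields 16.9 kcal/mol plus 0.8 kcal/mol, that is 17.7 kcal/mol; at ωB97M-V/def2-TZVP the calculation gives 17.5 kcal/mol, 0.2 kcal/mol away, inside the margin.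

How often such an estimate holds was counted on some computed cases of the class; for further cases it may hold less often.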